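`[CH:6]#[N+:9][CH2-:7].C[C:8]#[C:1]C(F)F`

Note to self: one saddle point, many barriers. On the alkyne, C8 carries a methyl group and C1 carries a difluoromethyl group. On the other partner, N9 sits between the methine carbon C6 and the methylene end C7, with a formal plus on N9 and a formal minus on C7. The reaction as drawn: `[CH:6]#[N+:9][CH2-:7].C[C:8]#[C:1]C(F)F>>C[C:8]1=[C:1](C(F)F)[CH2:7][N:9]=[CH:6]1`. The step drawn here, read from left to right, is a 1,3-dipolar cycloaddition of a nitrile ylide to an alkyne. C6-C8 and C7-C1 are the two new bonds. The product is a five-membered ring with two double bonds in it.

The forecaster reasoned that a nitrile ylide was among the most reactive dipoles. The difluoromethyl group on C1 was thought to lower the empty orbital of the alkyne and help the dipole. The forecaster judged that an internal alkyne would bend less readily than a terminal one. The forecaster argued that two weak pi bonds would be traded for two strong carbon-carbon sigma bonds. It reasoned that the step would therefore release energy.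

Before any number, a convention: energies are given in electronic energy at ωB97M-V/def2-TZVP//B3LYP-D3(BJ)/def2-SVP in the gas phase and a barrier is counted from the complex of the two partners, unless something else is named. The calculation finds an 11.4 kcal/mol barrier at ωB97M-V/def2-TZVP//B3LYP-D3(BJ)/def2-SVP in the gas phase, in electronic energy, above the complex of the two partners. On the height of the climb: the blind forecast of 9.0 kcal/mol for the barrier in electronic energy above the complex of the two partners at ωB97M-V/def2-TZVP//B3LYP-D3(BJ)/def2-SVP in the gas phase proved 2.4 kcal/mol too low.

Now the kinds of energy, one at a time. Zero-point energy is the vibrational energy a molecule keeps at its lowest vibrational level. With that term included, the climb stands as an 11.7 kcal/mol barrier at ωB97M-V/def2-TZVP//B3LYP-D3(BJ)/def2-SVP in the gas phase, in electronic energy with zero-point energy, above the complex of the two partners. Enthalpy comes next, with a 10.7 kcal/mol barrier at ωB97M-V/def2-TZVP//B3LYP-D3(BJ)/def2-SVP in the gas phase, in enthalpy, above the complex of the two partners. Free energy gives a 14.3 kcal/mol barrier at ωB97M-V/def2-TZVP//B3LYP-D3(BJ)/def2-SVP in the gas phase, in free energy (harmonic, 1 atm), above the complex of the two partners. The low modes get their own treatment in a 13.3 kcal/mol barrier at ωB97M-V/def2-TZVP//B3LYP-D3(BJ)/def2-SVP in the gas phase, in free energy (low modes after Grimme, 1 atm), above the complex of the two partners. With the standard state changed, the low-mode route has a 13.3 kcal/mol barrier at ωB97M-V/def2-TZVP//B3LYP-D3(BJ)/def2-SVP in the gas phase, in free energy (low modes after Grimme, 1 M), above the complex of the two partners.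

Now freeze the structures and swap only the method. One set of structures, the saddle point and the minima on both sides as optimised at B3LYP-D3(BJ)/def2-SVP, gives a barrier in electronic energy above the complex of the two partners in the gas phase of 10.9 kcal/mol at B3LYP-D3(BJ)/def2-SVP, 10.1 kcal/mol at B3LYP-D3(BJ)/6-31G(d), 12.2 kcal/mol at ωB97X-D/6-311+G(d,p), 12.6 kcal/mol at ωB97X-D/def2-SVP and 11.4 kcal/mol at ωB97M-V/def2-TZVP.

Solvent comes last, as a continuum. For acetonitrile, at B3LYP-D3(BJ)/def2-SVP, in electronic energy, the SMD (solvation model based on density) continuum model of acetonitrile in place of the gas phase moves the barrier, counted from the complex of the two partners, by 0.5 kcal/mol: the two values count as about the same. For toluene, at B3LYP-D3(BJ)/def2-SVP, in electronic energy, the SMD (solvation model based on density) continuum model of toluene in place of the gas phase moves the barrier, counted from the complex of the two partners, by 0.3 kcal/mol: the two values count as about the same.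

That leaves where the step leads. The path closes with a -91.5 kcal/mol reaction energy at ωB97M-V/def2-TZVP//B3LYP-D3(BJ)/def2-SVP in the gas phase, in electronic energy, between the minima at the two ends of the path. The blind forecast of -72.0 kcal/mol for the reaction energy in electronic energy between the minima at the two ends of the path at ωB97M-V/def2-TZVP//B3LYP-D3(BJ)/def2-SVP in the gas phase proved 19.5 kcal/mol too high.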